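`CS[C:4](=[S:1])[O:9][c:8]1ccccc1-c1ccoc1`

The bonds to make and break are C8-S1 and C8-O9, and you read them off `CS[C:4](=[S:1])[O:9][c:8]1ccccc1-c1ccoc1>>CS[C:4]([S:1][c:8]1ccccc1-c1ccoc1)=[O:9]`. The step drawn here, read from left to right, is a 1,3 shift of an aryl group from oxygen to sulfur in O-aryl thiono compounds.

What is the reactant? You have a central carbon, C4, carrying three groups: a methylthio group, a double bond to S1 and a single bond to O9. O9 links C4 to C8, a carbon of a benzene ring. What sits beside C8? The neighbouring ring carbon carries a furan ring, attached through a furan carbon that is one atom removed from the furan oxygen. C8 itself bears no hydrogen, only O9 and its two ring neighbours. And S1? It is a terminal atom, bonded to C4 alone. Which other bonds must change? Look at the two links from C4 to its reacting heteroatoms: C4-S1 drops to a single bond, and O9-C4 rises to a double bond. In the product, `CS[C:4](=[O:9])[S:1][c:8]1ccccc1-c1ccoc1`, the new C8-S1 bond makes S1 a bridge between C4 and the benzene ring, C4 is a carbonyl carbon, and O9 is a terminal carbonyl oxygen bonded to C4 alone.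

Counted from the reactant at its lowest located minimum: electronic energies, gas phase, geometries from B3LYP-D3(BJ)/def2-SVP throughout. The barrier of this step: 45.4 kcal/mol at M06-2X/def2-TZVP; 42.4 kcal/mol at ωB97M-V/def2-TZVP; the move, -3.0 kcal/mol. In its class, 253 steps computed alike, the same change comes to -2.6 kcal/mol in the median and to between -2.8 kcal/mol and -2.4 kcal/mol in eight of ten: this step lies under the lower end of that span. For a next step computed alike, put the ωB97M-V/def2-TZVP barrier at the M06-2X/def2-TZVP barrier plus the class's median, allowance 0.2 kcal/mol: no fewer than eight of ten counted steps lay within the allowance. This step's own barriers, 45.4 kcal/mol at M06-2X/def2-TZVP and 42.4 kcal/mol at ωB97M-V/def2-TZVP, differ by 3.0 kcal/mol; the sum comes to 42.8 kcal/mol with the median, 0.4 kcal/mol away: outside the allowance. This step is itself among the 253 steps counted.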